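Student: In what sequence do the bonds of `CC12CC1C2(C)C(O)O` change when it splits into `CC1=C(C)CC1` and `O=CO`, and how high is the barrier?

Start with the drawing, `C[C:6]1([CH:8](O)[OH:2])[CH:9]2C[C:3]21C>>C[C:6]1=[C:3](C)C[CH2:9]1.O[CH:8]=[O:2]`. C6 carries a methyl group and the carbon C8. C8 bears a hydrogen and two hydroxyl groups, and one of these is O2 with its hydrogen H2. C6 is also joined to C3 and to C9. C3 carries the other methyl group and is bonded to C9, and a methylene group bridges C3 and C9. On the product side the former H2 sits on C9, and C8 has left with both oxygens.

From this the list of changes can be read. C9-H2 forms. O2-H2 breaks, C6-C8 breaks and C3-C9 breaks. C8-O2 rises to a double bond, and C6-C3 rises to a double bond. The reacting atoms H2, O2, C8, C6, C3 and C9 form a ring of six atoms at the transition state.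

A forecaster who saw only the structures worked through the same list. The forecaster reasoned that the opening of the bicyclic core should pull the saddle toward the reactant side. It reasoned that the awkward delivery of the hydrogen to C9 should push it back, so it expected a central transition state. The forecaster expected the stretching of C6-C8 to come before the handing over of H2, with H2 expected to stay close to O2 at the saddle. The forecaster concluded that the path would run in two stages around a single saddle. The forecaster thought that the opening of the core should bring the barrier down, while the geometry of the hydrogen delivery should keep it from being small.

Now follow the path itself. Two conventions are needed. For the energies, what follows is electronic energy at B3LYP-D3(BJ)/def2-SVP in the gas phase wherever nothing else is named, with each barrier counted from the minimum at the reactant end of the path. For the bonds, by bond order is meant the Wiberg bond order in the IAO basis.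

Look at the top of the path and ask where H2 stands between O2 and C9, and what has become of the two carbon-carbon bonds. There, 40% into the stretch of the path in which the bonds change, the electronic energy at B3LYP-D3(BJ)/def2-SVP in the gas phase stands at 31.7 kcal/mol above the minimum at the reactant end of the path; C9-H2 is 1.19 Å long (bond order 0.69), O2-H2 is 1.56 Å long (0.21), C6-C8 is 1.69 Å long (0.74), C3-C9 is 1.83 Å long (0.36). The forecast that H2 would stay close to O2 at the saddle does not hold: H2 is already closer to C9. As to the location of the saddle, the transition state lies at 40% of the stretch of the path in which the bonds change. The blind forecast that the transition state would be central holds: judged by how far the bond changes have come, the transition state is central.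

Compare the hydrogen transfer with the exocyclic bond at that point: O2-H2 is further along than C6-C8 at the transition state, and C3-C9 is further along than C6-C8 at the transition state. The same question can be put to the whole path. For the hydrogen, O2-H2 is half changed at 30% of the stretch of the path in which the bonds change. For the bond to C8, C6-C8 is half changed at 63% of that stretch. On the sequence of these two: the blind forecast that C6-C8 would change before O2-H2 along the path does not hold: along the path C6-C8 lags behind O2-H2. Concerning the number of stages, the forecast that the path would run in two stages does not hold: along the path the bonds change in one stage.

What remains is the product end, where the thing to look at is the distance between C6 and the departing C8. Close to the end, 98% into the stretch of the path in which the bonds change, the electronic energy at B3LYP-D3(BJ)/def2-SVP in the gas phase stands at 7.3 kcal/mol above the minimum at the reactant end of the path; C9-H2 is 1.10 Å long (bond order 0.92), O2-H2 is 2.00 Å long (0.02), C6-C8 is 2.25 Å long (0.13), C3-C9 is 2.03 Å long (0.05).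

Then the height. The path's own top corresponds to a 31.7 kcal/mol barrier in electronic energy above the minimum at the reactant end of the path at B3LYP-D3(BJ)/def2-SVP in the gas phase. A second treatment on the same geometries yields a 35.2 kcal/mol barrier in electronic energy above the minimum at the reactant end of the path at ωB97M-V/def2-TZVP//B3LYP-D3(BJ)/def2-SVP in the gas phase. The blind forecast of 32.0 kcal/mol for the barrier in electronic energy above the minimum at the reactant end of the path at B3LYP-D3(BJ)/def2-SVP in the gas phase was 0.3 kcal/mol too high, which counts as a hit.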